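`[O:6]=[CH2:5].C[CH:8]([OH:4])[CH2:1]N`

How far does the barrier of this transfer move when one hydrogen on the carbonyl carbon C5 is replaced by a vinyl group?

Start with the drawings. The hydrogen member is `[O:6]=[CH2:5].C[CH:8]([OH:4])[CH2:1]N>>C[CH:8]=[O:4].N[CH2:1][CH2:5][OH:6]`, and the vinyl member is `C=C[CH:5]=[O:6].C[CH:8]([OH:4])[CH2:1]N>>C[CH:8]=[O:4].C=C[CH:5]([OH:6])[CH2:1]N`. Both use the amino alcohol `C[CH:8]([OH:4])[CH2:1]N`. Its C8 carries a methyl group, the hydroxyl group O4-H4 and C1, and C1 carries the amino group. The partner is `[CH2:5]=[O:6]` in one member and `C=C[CH:5]=[O:6]` in the other. The group that varies therefore stands on C5, an atom of the reacting set, where a new carbon-carbon bond forms. C5-C1 and O6-H4 form, while C1-C8 and H4-O4 break. C8-O4 rises to a double bond and C5-O6 drops to a single bond. The reacting atoms form a ring of six atoms at the transition state.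

The forecaster reasoned that the hydrogen member would offer C1 a carbonyl carbon with no substituent and no conjugation to lose. The forecaster argued that the vinyl member would give up its conjugation with the carbonyl as C5 went tetrahedral, and that the vinyl group would sit close to the approaching C1. The forecaster expected the hydrogen member to have the lower barrier, and it guessed a figure for the gap.

Barriers are counted from the complex of the two partners; unless something else is named they are given in electronic energy, in the gas phase, at ωB97M-V/def2-TZVP//B3LYP-D3(BJ)/def2-SVP. The blind forecast that the hydrogen member would have the lower barrier holds: the barrier in electronic energy above the complex of the two partners at ωB97M-V/def2-TZVP//B3LYP-D3(BJ)/def2-SVP in the gas phase for the hydrogen member, 68.0 kcal/mol, is lower than that for the vinyl member, 76.8 kcal/mol. For the gap itself, the blind forecast of 3.0 kcal/mol for the gap by which the hydrogen member would lie below the other, both barriers taken in electronic energy above the complex of the two partners at ωB97M-V/def2-TZVP//B3LYP-D3(BJ)/def2-SVP in the gas phase, came out 5.8 kcal/mol too small. Going from one member to the other, the barrier in electronic energy above the complex of the two partners at ωB97M-V/def2-TZVP//B3LYP-D3(BJ)/def2-SVP in the gas phase of the vinyl member lies 8.8 kcal/mol above that of the hydrogen member.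

Now the transition states, bond by bond. The bond orders are of Wiberg's kind, in the IAO basis, at B3LYP-D3(BJ)/def2-SVP. Start at the atom that was changed, C5, with its new carbon-carbon bond. C1-C5 at the transition state of the vinyl member, 2.50 Å, is longer than C5-C1 at the transition state of the hydrogen member, 2.22 Å, and the share of its change in bond order that C1-C5 has made at the transition state of the vinyl member, 29%, is smaller than the share of its change in bond order that C5-C1 has made at the transition state of the hydrogen member, 40%.

Then take H4 on its way to O6. O6-H4 at the transition state of the hydrogen member, 1.29 Å, is longer than H4-O6 at the transition state of the vinyl member, 1.12 Å, and the share of its change in bond order that O6-H4 has made at the transition state of the hydrogen member, 39%, is smaller than the share of its change in bond order that H4-O6 has made at the transition state of the vinyl member, 60%. The bond that H4 leaves comes next. O4-H4 at the transition state of the vinyl member, 1.29 Å, is longer than H4-O4 at the transition state of the hydrogen member, 1.12 Å, and the share of its change in bond order that H4-O4 has made at the transition state of the hydrogen member, 40%, is smaller than the share of its change in bond order that O4-H4 has made at the transition state of the vinyl member, 61%. That leaves the carbon-carbon bond that breaks at C8. C1-C8 at the transition state of the hydrogen member, 2.35 Å, and C8-C1 at the transition state of the vinyl member, 2.35 Å, are about the same, and the share of its change in bond order that C1-C8 has made at the transition state of the hydrogen member, 65%, and the share of its change in bond order that C8-C1 has made at the transition state of the vinyl member, 66%, are about the same.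

How evenly do the bonds change inside each member? At the transition state of the hydrogen member, C5-C1 and O6-H4 are about equally far along, and at the transition state of the hydrogen member, C5-C1 is less advanced than C1-C8. At the transition state of the vinyl member, H4-O6 is further along than C1-C5, and C8-C1 is further along than C1-C5 at the transition state of the vinyl member. As for the place on the path, the transition state is central in both members.

Where does each path end? The reaction energy in electronic energy between the minima at the two ends of the path at ωB97M-V/def2-TZVP//B3LYP-D3(BJ)/def2-SVP in the gas phase for the hydrogen member, -6.5 kcal/mol, is lower than that for the vinyl member, 2.5 kcal/mol.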